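We begin with what the forecaster could see: the two structures, the bonds that change, the level and the medium. What it could not see was any number from the calculation. Let us put the same structures on the board, and keep to what the drawing gives us.

Here partner A is `C[CH:9]1C[C:5]1(C)[NH2:3]`, which bears H3, N3, C5 and C9, and partner B is `[O:2]=[CH:8]O`, which bears O2 and C8. In partner A, C5, C9 and a methylene carbon form a three-membered ring. C5 bears N3 and a methyl group, and C9 bears a methyl group and a hydrogen. N3 carries H3. In partner B, C8 is double bonded to O2 and also bears a hydroxyl group.

Now we mark the changes. C8-C9 forms and O2-H3 forms, while C9-C5 breaks and N3-H3 breaks. C5-N3 rises to a double bond, and C8-O2 drops to a single bond. H3, N3, C5, C9, C8 and O2 make up a ring of six atoms at the transition state.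

The forecaster pictured all of this as one concerted event. It reasoned that opening the ring should push the step forward. It argued that the amino group on C5 should help by loosening the neighbouring ring bond. The forecaster reasoned that the double bond of the carbonyl would have to be given up and that a carbon-carbon bond of the ring would have to be cleaved with no conjugation to help. It argued that coupling these changes in one bimolecular step should add to the cost, and it inferred a figure for the barrier. For the moving hydrogen, the forecaster pictured H3 midway between N3 and O2, with the two distances equal. It concluded that the transition state should sit centrally between reactant and product.

Now to the height of the step, with a word on terms: what follows is electronic energy at ωB97M-V/def2-TZVP on geometries from B3LYP-D3(BJ)/def2-SVP in the gas phase wherever nothing else is named, with each barrier counted from the separated molecules. We write two heights on the board. One is a barrier of 34.5 kcal/mol in electronic energy above the separated molecules at B3LYP-D3(BJ)/def2-SVP in the gas phase. The other, the one we work with, is a barrier of 42.9 kcal/mol in electronic energy above the separated molecules at ωB97M-V/def2-TZVP//B3LYP-D3(BJ)/def2-SVP in the gas phase. The blind forecast of 40.0 kcal/mol for the barrier in electronic energy above the separated molecules at ωB97M-V/def2-TZVP//B3LYP-D3(BJ)/def2-SVP in the gas phase was 2.9 kcal/mol too low.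

How is the climb shared between the partners? Bringing partner A to its transition-state geometry costs an electronic distortion energy of partner A of 52.3 kcal/mol at B3LYP-D3(BJ)/def2-SVP in the gas phase. Partner B needs an electronic distortion energy of partner B of 24.1 kcal/mol at B3LYP-D3(BJ)/def2-SVP in the gas phase. Against these stands an electronic interaction energy of -41.8 kcal/mol between the two distorted partners at the transition state at B3LYP-D3(BJ)/def2-SVP in the gas phase.

Next, the moving hydrogen. On the nitrogen side we have N3-H3 measuring 1.02 Å at the reactant end of the path, and the optimised saddle point has N3-H3 measuring 1.10 Å at the transition state. The forecast of 1.25 Å for N3-H3 was 0.15 Å too long. On the oxygen side, the path ends with O2-H3 measuring 0.97 Å at the product end of the path, and the saddle point has O2-H3 measuring 1.50 Å at the transition state. The forecast of 1.25 Å for O2-H3 was 0.25 Å too short.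

The carbon framework comes next. The ring bond goes from C9-C5 measuring 1.56 Å at the reactant end of the path to C9-C5 measuring 2.16 Å at the transition state. The new carbon-carbon contact stands at C8-C9 measuring 2.05 Å, on its way to C8-C9 measuring 1.54 Å at the product end of the path.

How far has each bond come? For that we need one more convention: the charges are IAO charges and the bond orders are of Wiberg's kind, in the IAO basis, at B3LYP-D3(BJ)/def2-SVP. The carbon framework has C9-C5 with a bond order of 0.25 at the transition state and C8-C9 with a bond order of 0.53. Around the hydrogen we find N3-H3 with a bond order of 0.67 and O2-H3 with a bond order of 0.21. The two bonds that change order stand at C5-N3 with a bond order of 1.46 and C8-O2 with a bond order of 1.40. Nitrogen goes from a charge of -0.54 e on N3 at the reactant end of the path to a charge of -0.42 e on N3 at the transition state, and oxygen goes from a charge of -0.44 e on O2 at the reactant end of the path to a charge of -0.58 e on O2 at the transition state.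

Now we turn those bond orders into progress. C9-C5 has covered 72% of the way to its product bond order, and C8-C9 has covered 55% of the way to its product bond order. On the hydrogen's side, N3-H3 has covered 24% of the way to its product bond order, and O2-H3 has covered 22% of the way to its product bond order. Along the path the bonds change in one stage. Within that stage, along the path C9-C5 changes before N3-H3, and along the path N3-H3 and O2-H3 change together. The four forming and breaking bonds have made 43% of their change in bond order on average at the transition state. The blind forecast that the transition state would be central holds: the saddle point is central.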